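`CO[B:3](OC)[CH2:1][CH:6]=[CH2:8].C=C[CH:2]=[O:4]`

Two methoxy groups sit on boron B3 in `CO[B:3](OC)[CH2:1][CH:6]=[CH2:8]`, and its third substituent is an allyl group, attached through the methylene carbon C1. Next along the chain comes C6, which bears one hydrogen, and the chain ends in the methylene carbon C8, double-bonded to C6. In `C=C[CH:2]=[O:4]` the carbonyl carbon C2 carries one hydrogen and a vinyl group, and O4 is the carbonyl oxygen. The two vinyl carbons carry no label, and none of their bonds is among those that change as drawn.

The whole step as drawn: `CO[B:3](OC)[CH2:1][CH:6]=[CH2:8].C=C[CH:2]=[O:4]>>C=C[C@H:2]([CH2:8][CH:6]=[CH2:1])[O:4][B:3](OC)OC`.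

As drawn, from left to right, this step is an allylboration of an aldehyde.

Two bonds form. C8-C2 is a new carbon-carbon bond, joining the methylene end of the allyl chain to the carbonyl carbon, and B3-O4 is a new boron-oxygen bond. One bond breaks: C1-B3 is lost, and with it the link from the allyl chain to boron. The remaining changes are changes of bond order between atoms that stay joined: C6-C1 rises to a double bond, C8-C6 drops to a single bond, and O4-C2 drops to a single bond. At the saddle point the six reacting atoms B3, O4, C2, C8, C6 and C1 form a ring, and its shape is a boat.

In the product C2 bears hydrogen, the vinyl group, O4 and C8, and it is drawn as a stereocentre of one configuration. B3 bears three oxygens: O4 and the two methoxy oxygens. C1 is now a terminal methylene with no boron on it.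

On geometries from B3LYP-D3(BJ)/def2-SVP throughout: electronic energies in the gas phase, with barriers from the separated molecules.

This step's barrier reads 4.7 kcal/mol at B3LYP-D3(BJ)/def2-SVP and 12.3 kcal/mol at ωB97M-V/def2-TZVP, a move by +7.6 kcal/mol.

Among the 56 steps of its class computed alike the median move is +7.0 kcal/mol; between +5.5 kcal/mol and +8.9 kcal/mol lie eight of ten: this step lies inside that span.

What to allow for on a next step of this class computed alike: 1.9 kcal/mol around the barrier at B3LYP-D3(BJ)/def2-SVP with the class's median added, as in eight of ten or more of these steps.

On this step itself 4.7 kcal/mol with the median added gives 11.7 kcal/mol, 0.6 kcal/mol from the 12.3 kcal/mol at ωB97M-V/def2-TZVP: within that allowance.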